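Read as drawn, `c1ccc([C@H:9]([CH:5]=[CH2:4])[O:1][C:7]#[N:2])nc1>>c1ccc(/[CH:9]=[CH:5]/[CH2:4][N:2]=[C:7]=[O:1])nc1` starts from an allylic carbon, C9, that bears four different groups: a hydrogen, a pyridine ring joined through the ring carbon next to the ring nitrogen, the vinyl group made of C5 and C4, and the oxygen O1 of a cyanate group. The step drawn here, read from left to right, is a [3,3]-sigmatropic rearrangement of an allylic cyanate or thiocyanate to an isocyanate or isothiocyanate. In the reactant, O1 links C9 to C7, and C7 is joined to N2 by a triple bond. C5 bears one hydrogen and C4, the methylene end of the vinyl group, bears two; C4 keeps both of these hydrogens and C5 keeps its one, and no bond to hydrogen changes. The pyridine ring stays attached to C9, and none of its atoms carries a label. C9 is a stereocentre as drawn, with its configuration specified in the reactant. At the saddle point the reacting atoms O1, C7, N2, C4, C5 and C9 form a ring of six atoms. One bond forms and one breaks: N2-C4 forms, and O1-C9 breaks. Four further bonds change order. C7-O1 rises to a double bond, and C9-C5 rises to a double bond. N2-C7 goes from a triple bond to a double bond, and C5-C4 drops to a single bond. The product `[O:1]=[C:7]=[N:2][CH2:4]/[CH:5]=[CH:9]/c1ccccn1` has a new isocyanate group on the methylene carbon C4 and a new double bond, drawn trans, between C5 and C9, which now bears the pyridine ring and one hydrogen. On geometries from B3LYP-D3(BJ)/def2-SVP throughout: electronic energies in the gas phase, with barriers from the reactant at its lowest located minimum. From B3LYP-D3(BJ)/def2-SVP to ωB97M-V/def2-TZVP this step's barrier goes from 9.4 kcal/mol to 15.3 kcal/mol: by +5.9 kcal/mol. Its class, 165 steps computed alike, has a median of +5.1 kcal/mol for that change, with eight of ten from +4.1 kcal/mol to +6.9 kcal/mol: this step lies inside that span. A next step of this class computed alike: its barrier at B3LYP-D3(BJ)/def2-SVP plus the class's median, give or take 1.8 kcal/mol, is what to expect at ωB97M-V/def2-TZVP: it held in eight of ten or more of these steps. On this step itself 9.4 kcal/mol with the median added gives 14.5 kcal/mol, 0.8 kcal/mol from the 15.3 kcal/mol at ωB97M-V/def2-TZVP: within that allowance.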